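In `COC(=O)[C:1]1=[CH:2]C[CH:6]=[CH:7]1` the methyl ester group stands on C1, an inner carbon of a five-membered ring whose two double bonds run over C2, C1, C7 and C6; a ring methylene joins the ends C2 and C6. The partner `C[N:4]=[O:9]` carries a methyl group on N4, which is doubly bonded to O9. To reach `COC(=O)[C:1]1=[CH:7][C@H:6]2C[C@@H:2]1[O:9][N:4]2C`, C6-N4 forms and C2-O9 forms. C1-C2 drops to a single bond, C6-C7 drops to a single bond, N4-O9 drops to a single bond, and C7-C1 rises to a double bond that keeps the ester group on C1. The reacting atoms form a ring of six atoms at the saddle point, in the exo arrangement.

The forecaster reasoned that the ester group would make the ring a less willing partner for the nitroso group. It reasoned also that the nitrogen-oxygen double bond should be weak and reactive, and that the ring should already keep its two ends close. The climb was therefore expected to be easy. The forecaster argued that two new single bonds would be bought with two weaker bonds, and it expected a large release of energy.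

For the energies a convention is needed: what follows is electronic energy at ωB97M-V/def2-TZVP on geometries from B3LYP-D3(BJ)/def2-SVP in the gas phase wherever nothing else is named, with each barrier counted from the separated molecules. The climb to the saddle point comes out as a 22.1 kcal/mol barrier in electronic energy above the separated molecules at ωB97M-V/def2-TZVP//B3LYP-D3(BJ)/def2-SVP in the gas phase. Set against that value, the blind forecast of 11.0 kcal/mol for the barrier in electronic energy above the separated molecules at ωB97M-V/def2-TZVP//B3LYP-D3(BJ)/def2-SVP in the gas phase came out 11.1 kcal/mol too low. The product side closes the step with a reaction energy of -18.7 kcal/mol in electronic energy between the separate, relaxed molecules of the two sides at ωB97M-V/def2-TZVP//B3LYP-D3(BJ)/def2-SVP in the gas phase. The blind forecast of -30.0 kcal/mol for the reaction energy in electronic energy between the separate, relaxed molecules of the two sides at ωB97M-V/def2-TZVP//B3LYP-D3(BJ)/def2-SVP in the gas phase came out 11.3 kcal/mol too low.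

The same saddle point yields other numbers when only the level is exchanged: with the saddle point and the minima on both sides kept as optimised at B3LYP-D3(BJ)/def2-SVP, the barrier in electronic energy above the separated molecules in the gas phase comes to 13.5 kcal/mol at B3LYP-D3(BJ)/def2-SVP, 19.4 kcal/mol at B3LYP/6-31G(d), 17.6 kcal/mol at B3LYP-D3(BJ)/def2-TZVP, 22.5 kcal/mol at M06-2X/def2-TZVP and 22.1 kcal/mol at ωB97M-V/def2-TZVP. Each can be set against the geometry's own level. Without the added correction and in another basis, going from B3LYP-D3(BJ)/def2-SVP to B3LYP/6-31G(d)//B3LYP-D3(BJ)/def2-SVP, in electronic energy in the gas phase, raises the barrier, counted from the separated molecules, by 5.9 kcal/mol. With the functional kept, going from B3LYP-D3(BJ)/def2-SVP to B3LYP-D3(BJ)/def2-TZVP//B3LYP-D3(BJ)/def2-SVP, in electronic energy in the gas phase, raises the barrier, counted from the separated molecules, by 4.0 kcal/mol. With another functional, going from B3LYP-D3(BJ)/def2-SVP to M06-2X/def2-TZVP//B3LYP-D3(BJ)/def2-SVP, in electronic energy in the gas phase, raises the barrier, counted from the separated molecules, by 8.9 kcal/mol.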